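`C[C:2]1(C)[CH:5]=[CH:1][C:8](Oc2ccccc2)=[CH:7][S:6]1`

Let us start with what the drawing gives us. C2 carries two methyl groups and is bonded to S6 and C5. C8 carries a phenoxy group and sits between C1 and C7. S6 has C2 on one side and C7 on the other, and C7 bears a hydrogen. Here is the step as drawn: `C[C:2]1(C)[CH:5]=[CH:1][C:8](Oc2ccccc2)=[CH:7][S:6]1>>C[C:2](C)=[CH:5]/[CH:1]=[C:8](/Oc1ccccc1)[CH:7]=[S:6]`. As drawn, from left to right, this step is a six-electron ring opening of a 2H-thiopyran, in which the bond from sulfur to the saturated ring carbon breaks, to an open-chain thiocarbonyl compound with a cis middle double bond. On the board we mark one bond as broken, S6-C2. The drawing also moves the double bonds: S6-C7 rises to a double bond, C2-C5 rises to a double bond, C1-C8 rises to a double bond, C5-C1 drops to a single bond, and C8-C7 drops to a single bond.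

What should we expect from these structures? The forecaster reasoned that S6-C2 would break while the two double bonds shift along one smooth coordinate, in one stage, with no intermediate. The forecaster thought that the two methyl groups on C2 and the phenoxy group on C8 should each ease the opening somewhat. It reasoned that the new carbon-sulfur double bond would be weak and that the opening should therefore cost energy overall. That cost was expected to push the transition state toward the product side. The forecaster concluded that this cost should add to the ordinary barrier of such an opening.

Now we turn to the calculation and walk the path from the reactant end. What follows is electronic energy at B3LYP-D3(BJ)/def2-SVP in the gas phase wherever nothing else is named, with each barrier counted from the minimum at the reactant end of the path. By bond order is meant the Wiberg bond order in the IAO basis. We begin with S6-C2: at 1% of the stretch of the path in which the bonds change the electronic energy at B3LYP-D3(BJ)/def2-SVP in the gas phase is 6.4 kcal/mol above the minimum at the reactant end of the path, with S6-C2 at 2.00 Å (bond order 0.89).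

Where does the transition state lie? The transition state lies at 65% of the stretch of the path in which the bonds change. The blind forecast that the transition state would be late holds: judged by how far the bond change has come at the transition state, 70% (under 40% early, over 60% late), the transition state is late; the per cent of the stretch says where it lies on the way, which is another measure.

How high is that transition state? The saddle point carries a 31.2 kcal/mol barrier in electronic energy above the minimum at the reactant end of the path at ωB97M-V/def2-TZVP//B3LYP-D3(BJ)/def2-SVP in the gas phase. The path's own profile carries a 22.9 kcal/mol barrier in electronic energy above the minimum at the reactant end of the path at B3LYP-D3(BJ)/def2-SVP in the gas phase. The blind forecast of 27.0 kcal/mol for the barrier in electronic energy above the minimum at the reactant end of the path at B3LYP-D3(BJ)/def2-SVP in the gas phase came out 4.1 kcal/mol too high.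

And the shape of the path? The blind forecast that the path would run in one stage holds: along the path the bonds change in one stage.

Then we return to S6-C2: at 76% of the stretch of the path in which the bonds change the electronic energy at B3LYP-D3(BJ)/def2-SVP in the gas phase is 22.6 kcal/mol above the minimum at the reactant end of the path, with S6-C2 at 2.70 Å (bond order 0.20). The point at 76% of that stretch is not the path's end: its energy stands 5.1 kcal/mol above the minimum at the product end of the path. The calculation gives a 17.5 kcal/mol reaction energy in electronic energy between the minima at the two ends of the path at B3LYP-D3(BJ)/def2-SVP in the gas phase.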